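`[Rh+2:6]<-1<-2<-3<-4(<-[n:4]5c(-c6cc(ccc6)O)cc(cc5-c5c(O)ccc[cH:5]5)-c5ccsc5)(<-[cH]5[cH-]4[cH]3[cH]2[cH]51)[O:1]C(C)=[O:3]`

Across this step N4 stays on the metal, and the thienyl ring and both hydroxyphenyl rings keep their places on the pyridine. Here is the whole step, start to end: `[Rh+2:6]<-1<-2<-3<-4(<-[n:4]5c(-c6cc(ccc6)O)cc(cc5-c5c(O)ccc[cH:5]5)-c5ccsc5)(<-[cH]5[cH-]4[cH]3[cH]2[cH]51)[O:1]C(C)=[O:3]>>[Rh+2:6]<-1<-2<-3<-45(<-[cH]6[cH]4[cH]3[cH]2[cH-]61)(<-[n:4]1c(cc(-c2cscc2)cc1-c1[c:5]5cccc1O)-c1cccc(O)c1)<-[O:1]=C([OH:3])C`

The step is a metalation of an aromatic carbon by rhodium, with the proton passed to a bound carboxylate. As drawn, Rh6-C5 and H5-O3 form, and C5-H5 breaks. OrbMol v2 (a neural network potential) produced energies and coordinates. At the start Rh6 carries cyclopentadienyl and acetate. O1 links the acetate to the metal, and O3 sits on the same carbon as O1. The ring holding C5 hangs off the pyridine at a carbon next to N4, and its other ortho position carries a hydroxyl. At the start C5 touches Rh6, although the drawing gives no bond. In the end drawing, a metallacycle runs through N4 and C5, and acetic acid stays on the metal through O1. The system bears a single positive charge, with no counterion. The barrier starts from the form with a free carboxylate arm, not from the chelate.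

The forecaster saw the kind of step, the drawing and a short note on the start, and no number. It read rhodium as a cationic, electron-poor centre under a plain cyclopentadienyl ring, and took that centre to be a strong acceptor. With N4 keeping the aryl ring nearby and C5 already in contact, it reasoned that much of the cost of bringing the carbon-hydrogen bond to the metal had been paid in the start, while O3 only had to swing toward H5. It therefore judged the barrier modest, mainly the loss of favourable contacts plus some strain as the aryl turned into line with the pyridine. It gave the hydroxyl little weight, as that group lay away from C5, and it thought the bare cation kept the metal electrophilic. For the end it pictured a strong metal-aryl bond replacing a weak contact, offset by acetic acid being a poorer donor than acetate, which made the step slightly downhill. It placed the saddle near the middle or slightly late, with the new metal-carbon bond almost formed, C5-H5 clearly stretched and the proton shared.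

Now the calculation. OrbMol v2 approximates ωB97M-V/def2-TZVPD, and a small network trained at that level on like steps corrected the electronic energies. Electronic energies include no zero-point energy, while a hydrogen moves in this step. Gas-phase electronic energy is meant, measured from the first minimum. The step crosses a 5.9 kcal/mol barrier. The path started from one starting conformer. For the barrier the forecast stood at 9.0 kcal/mol, 3.1 kcal/mol too high. The end lies 14.9 kcal/mol below the start, and the second minimum sits behind a return barrier of 20.8 kcal/mol. The forecast of -4.0 kcal/mol for the end minus the start was 10.9 kcal/mol too high.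

On to the geometry. Rh6-N4 passes from 2.08 Å in the first minimum to 2.09 Å in the transition state and to 2.10 Å in the second minimum, and Rh6-O1 reads 2.08 Å in the transition state, against 2.03 Å in the first minimum and 2.15 Å in the second minimum. At the saddle point the angle N4-Rh6-C5 is 78°, in the second minimum 79°, and the angle O1-Rh6-C5 measures 101° at the transition state. The angle C5-H5-O3 measures 162° in the transition structure. H5-O3 passes from 1.40 Å at the saddle point to 0.98 Å in the second minimum. Rh6-C5 moves from 2.57 Å in the first minimum to 2.20 Å in the transition structure and to 2.01 Å in the second minimum. The guess for Rh6-C5 in the transition state, 2.17 Å, lay 0.03 Å too short. C5-H5 moves from 1.08 Å in the first minimum to 1.28 Å at the saddle. The guess for C5-H5 at the saddle point, 1.35 Å, turned out 0.07 Å too long.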